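What the forecaster had in view was the pair of drawn structures, the list of bonds that change, and the method to be applied; no geometry, no energy and no bond order from the calculation was available to it. The reaction reads `Br[C:5]#[N+:3][O-:4].COC(=O)[C:6]1=[CH:2]CCC1=O>>COC(=O)[C@@:6]12C(=O)CC[C@@H:2]1[C:5](Br)=[N:3][O:4]2`. In naming the components, partner A is `[O-:4][N+:3]#[C:5]Br`, which bears N3, O4 and C5, and partner B is `COC(=O)[C:6]1=[CH:2]CCC1=O`, which bears C2 and C6. As drawn, C5-C2 forms and O4-C6 forms, so a new ring of five atoms is closed and fused to the carbocycle of partner B. C6 bears the ester group and sits next to the ring ketone, and in the product it has four substituents other than hydrogen. C5 bears the bromine atom.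

The forecaster reasoned that the two carbonyl groups on C6 should leave the alkene short of electrons, and that C2 should be its electrophilic site. It mistook the carbon end of partner A for the nucleophilic one, which in a nitrile oxide is the oxygen, and so reasoned that this carbon should engage C2 readily. The oxygen end was expected to have the harder approach, since the forecaster pictured C6 as a carbon becoming quaternary between two carbonyl groups. From this the forecaster inferred that the carbon-carbon contact would be the tighter of the two at the saddle point and that the carbon-oxygen contact would remain more open. For the barrier, the forecaster argued that a doubly activated cyclic alkene and a reactive halogenated partner should keep the climb from being large. The forecaster judged that both contacts would still be long and that the saddle point should lie before the midpoint of bond formation.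

Turning to the optimised saddle point, the geometry is taken up one bond at a time. The carbon-carbon contact appears as C5-C2 measuring 2.15 Å at the transition state, against C5-C2 measuring 1.51 Å at the product end of the path. The blind forecast of 2.15 Å for C5-C2 at the transition state came out exactly right, which counts as a hit. The calculation finds O4-C6 measuring 2.45 Å, to be set beside O4-C6 measuring 1.45 Å at the product end of the path. For this second distance, the blind forecast of 2.55 Å for O4-C6 at the transition state came out 0.10 Å too long, which counts as a hit.

Energies need a convention: unless something else is named, an energy here is an electronic energy at ωB97M-V/def2-TZVP on geometries from B3LYP-D3(BJ)/def2-SVP in the gas phase, and a barrier is counted from the separated molecules. How much the answer depends on the functional and basis set can be read from a single series: on the geometries optimised at B3LYP-D3(BJ)/def2-SVP, the saddle point's and those of the minima on both sides, the barrier in electronic energy above the separated molecules in the gas phase comes to 3.3 kcal/mol at B3LYP-D3(BJ)/def2-SVP, 10.3 kcal/mol at B3LYP/6-31G(d), 6.3 kcal/mol at B3LYP-D3(BJ)/def2-TZVP, 6.6 kcal/mol at PBE0-D3(BJ)/def2-TZVP and 9.0 kcal/mol at ωB97M-V/def2-TZVP. Of these values the one under judgment is a 9.0 kcal/mol barrier in electronic energy above the separated molecules at ωB97M-V/def2-TZVP//B3LYP-D3(BJ)/def2-SVP in the gas phase. On the height of the climb, the blind forecast of 11.5 kcal/mol for the barrier in electronic energy above the separated molecules at ωB97M-V/def2-TZVP//B3LYP-D3(BJ)/def2-SVP in the gas phase came out 2.5 kcal/mol too high.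

There remains the question of where along the path the saddle point lies, which is addressed through bond orders; by bond order is meant the Wiberg bond order in the IAO basis, by charge the IAO charge, at B3LYP-D3(BJ)/def2-SVP. Individually, C5-C2 stands at 31% of its change in bond order at the transition state, and O4-C6 stands at 17% of its change in bond order. Averaged, the two forming bonds have made 24% of their change in bond order on average. The blind forecast that the transition state would be early holds: the transition state is early.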